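`F/[CH:3]=[CH:7]/[CH:4]=[CH2:8].N#Cc1cccc([CH:6]=[O:5])c1`

Two bonds have to form, C8-C6 and C3-O5, and I write the step out to see them: `F/[CH:3]=[CH:7]/[CH:4]=[CH2:8].N#Cc1cccc([CH:6]=[O:5])c1>>N#Cc1cccc([C@H:6]2[CH2:8][CH:4]=[CH:7][C@@H:3](F)[O:5]2)c1`. C6-O5 drops to a single bond. C8-C4 and C7-C3 drop to single bonds as well, and C4-C7 rises to a double bond. C3 carries the fluorine. C6 carries the benzene ring with the cyano group. C8 is the terminal carbon of the chain. I walk around the product: O5, C6, C8, C4, C7, C3 and back to O5, so a ring of six atoms closes. The step drawn here, read from left to right, is a hetero-Diels-Alder reaction of a diene with a heterodienophile.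

At the saddle point the reacting atoms form a ring of six atoms, and its shape is endo. That structure and the minima on both sides were optimised at B3LYP-D3(BJ)/def2-SVP. Every other level here is a single point on those structures. Now my questions. How high is the barrier? What is the reaction energy? How far do these two numbers differ from level to level? I take them one at a time.

Here the level is B3LYP-D3(BJ)/def2-SVP in the gas phase, energies are told in electronic energy and a barrier is measured from the separated molecules, save where something else is named. I start with the geometry's own level, where the calculation has a 15.7 kcal/mol barrier at B3LYP-D3(BJ)/def2-SVP in the gas phase, in electronic energy, above the separated molecules. For the two ends of the step I note a reaction energy of -28.5 kcal/mol at B3LYP-D3(BJ)/def2-SVP in the gas phase, in electronic energy, between the separate, relaxed molecules of the two sides.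

Next I stay with the same functional and take the other basis set. The saddle point now comes out with a 19.6 kcal/mol barrier at B3LYP-D3(BJ)/def2-TZVP//B3LYP-D3(BJ)/def2-SVP in the gas phase, in electronic energy, above the separated molecules. The two ends of the step give a reaction energy of -21.5 kcal/mol at B3LYP-D3(BJ)/def2-TZVP//B3LYP-D3(BJ)/def2-SVP in the gas phase, in electronic energy, between the separate, relaxed molecules of the two sides. With B3LYP-D3(BJ)/def2-SVP as the reference, B3LYP-D3(BJ)/def2-TZVP//B3LYP-D3(BJ)/def2-SVP gives a barrier, counted from the separated molecules, that is 3.9 kcal/mol higher, in electronic energy in the gas phase.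

Now I move to the remaining level, with its own functional and its own basis set. Here I write down a 21.4 kcal/mol barrier at ωB97X-D/6-311+G(d,p)//B3LYP-D3(BJ)/def2-SVP in the gas phase, in electronic energy, above the separated molecules. For the ends of the step I write down a reaction energy of -28.9 kcal/mol at ωB97X-D/6-311+G(d,p)//B3LYP-D3(BJ)/def2-SVP in the gas phase, in electronic energy, between the separate, relaxed molecules of the two sides. With B3LYP-D3(BJ)/def2-SVP as the reference, ωB97X-D/6-311+G(d,p)//B3LYP-D3(BJ)/def2-SVP gives a barrier, counted from the separated molecules, that is 5.7 kcal/mol higher, in electronic energy in the gas phase.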